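Take the step `ClC=[C:8]=[O:1].CC(C)[C:7](C)=[C:4]=O>>CC(C)[C@:7]1(C)/[C:8](=C/Cl)[O:1][C:4]1=O` and ask which bonds have to be made: C7-C8 and C4-O1. As drawn, from left to right, this step is a [2+2] cycloaddition of two ketenes to a 4-alkylidene beta-lactone (the diketene type).

What are you looking at on the left? In `ClC=[C:8]=[O:1]` you have a ketene: C8 is its central carbon, double-bonded to O1, and its other neighbour is an end carbon bearing one chlorine and one hydrogen. Its partner, `CC(C)[C:7](C)=[C:4]=O`, is a second ketene, with C4 as the central carbon and C7 as the end carbon. And on the right? The product `CC(C)[C@:7]1(C)/[C:8](=C/Cl)[O:1][C:4]1=O` is one molecule, and it holds a four-membered ring of three carbons and one oxygen.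

Which bonds are new? C7-C8 joins the end carbon of one ketene to the central carbon of the other, and C4-O1 joins the central carbon of the ketene that bears C7 to the oxygen of the ketene that bears the chlorine. Which are gone? You will find no bond marked as breaking outright, but C7-C4 drops to a single bond and C8-O1 drops to a single bond.

What sits at the reacting atoms? C7 bears a methyl and an isopropyl group, and the product is drawn with a defined configuration there. C8 carries a double bond out of the ring to the carbon with the chlorine, while C4 is a carbonyl carbon, and O1 links C8 to C4.

The two levels differ in how the energy is computed, not in the structures: the geometries are those of B3LYP-D3(BJ)/def2-SVP; by reaction energy is meant the difference between the separate, relaxed molecules of the two sides; all energies are electronic energies in the gas phase. This step's reaction energy is -37.1 kcal/mol at M06-2X/def2-TZVP and -39.1 kcal/mol at ωB97M-V/def2-TZVP; that is a shift of -2.0 kcal/mol. Among the 134 steps counted for this class, shifts run from -2.5 kcal/mol to -1.3 kcal/mol in eight cases of ten, with a median of -1.9 kcal/mol; this step, one of those counted, lies inside that span. Given a further step of the class, the estimate of the reaction energy at ωB97M-V/def2-TZVP is the value at M06-2X/def2-TZVP less 1.9 kcal/mol, usually to within 0.6 kcal/mol, that span's farthest reach from its median; it is the shift's spread that the margin measures: how near either level comes to the true value is another matter. Worked on this step, -37.1 kcal/mol less 1.9 kcal/mol makes -39.0 kcal/mol, against -39.1 kcal/mol at ωB97M-V/def2-TZVP; the difference, 0.1 kcal/mol, is inside the margin.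

How often such an estimate holds was counted on some computed cases of the class; for further cases it may hold less often.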